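`FC(F)[CH2:7][OH:4].Fc1c(F)c(F)c([C:3](C(F)F)=[O:8])c(F)c1F>>FC(F)[CH:7]=[O:4].Fc1c(F)c(F)c([C@H:3](C(F)F)[OH:8])c(F)c1F`

`FC(F)[CH2:7][OH:4].COC(OC)[C:3](C(F)F)=[O:8]>>FC(F)[CH:7]=[O:4].COC(OC)[C@@H:3](C(F)F)[OH:8]`

As drawn, from left to right, either reaction is an uncatalysed transfer of two hydrogens from an alcohol to a carbonyl group.

Constant in both: the alcohol and the reacting core. The alcohol is difluoroethanol: C7 carries O4, H7, a second hydrogen and a difluoromethyl group, and O4 carries H4. The partner is a ketone in each case, with C3 double-bonded to O8 and a difluoromethyl group on C3. Two bonds form and two break, the same ones in both reactions. H7-C7 breaks and H7-C3 forms, so H7 ends up on the carbonyl carbon. O4-H4 breaks and H4-O8 forms, so H4 ends up on the carbonyl oxygen. C7-O4 rises to a double bond and C3-O8 drops to a single bond.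

The one change is the third substituent on C3, the one besides O8 and the difluoromethyl group. In the pentafluorophenyl member it is a benzene ring with fluorine on all five free positions, joined to C3 through a ring carbon. In the dimethoxymethyl member it is a single carbon bearing one hydrogen and two methoxy groups, joined to C3. Either way the group sits directly on C3, an atom that takes on a new bond, and it has no bond to C7, O4 or the two transferred hydrogens.

Products: the alcohol gives difluoroacetaldehyde in both reactions, with C7 as the aldehyde carbon. The ketone gives a secondary alcohol, with C3 bearing the former H7, the hydroxyl group O8 and H4, the difluoromethyl group and the varied group.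

Every barrier below is an electronic energy at B3LYP-D3(BJ)/def2-SVP; each structure is the one optimised in the gas phase, with the solvent model added by a single-point calculation; no lower barrier is named where the two lie within 1.0 kcal/mol; the zero of both barriers is the separated molecules.

In the gas phase one finds a barrier of 20.4 kcal/mol for the pentafluorophenyl member and of 16.4 kcal/mol for the dimethoxymethyl member, a gap of 4.0 kcal/mol with the dimethoxymethyl member as the lower.

The pentafluorophenyl member comes to a barrier of 22.2 kcal/mol in a conductor-like polarizable continuum model of toluene, the dimethoxymethyl member to one of 18.0 kcal/mol; between the two lies a gap of 4.2 kcal/mol, the dimethoxymethyl member being the lower.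

The pentafluorophenyl member's barrier moves by +1.8 kcal/mol from the gas phase to the conductor-like model of toluene, the dimethoxymethyl member's by +1.6 kcal/mol; taken as the dimethoxymethyl member's barrier less the pentafluorophenyl member's, the gap is -4.0 kcal/mol in the gas phase and -4.2 kcal/mol in the conductor-like model of toluene, a move of 0.2 kcal/mol.

With 271 pairs of 267 reactions of this class counted, the same change of medium moves a barrier by 1.4 kcal/mol in the median and a pair's gap by 0.2 kcal/mol, sizes without sign; eight of ten gaps move by 0.5 kcal/mol or less; the order that is called in the gas phase, in 163 pairs, stands in the conductor-like model of toluene in 144, is turned round in none and is too close to call in 19; this pair is among those counted.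

When a further pair of the class is taken up, the gap in the conductor-like model of toluene is usually found within 0.5 kcal/mol of the gap in the gas phase; against a gap's 0.2 kcal/mol, a barrier's own median move is 1.4 kcal/mol: twice as much or more; these numbers leave aside how near the continuum model comes to the truth.

This pair's own move of the gap, 0.2 kcal/mol, lies within the 0.5 kcal/mol that covers eight cases of ten; the dimethoxymethyl member has the lower barrier in the gas phase and in the conductor-like model of toluene alike: the order holds.

How often such an estimate holds was counted on some computed cases of the class; for further cases it may hold less often.

Outside that comparison, on the same geometries, the more reliable ωB97M-V/def2-TZVP gives gas-phase barriers of 31.1 kcal/mol for the pentafluorophenyl member and 28.1 kcal/mol for the dimethoxymethyl member.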